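How high is the barrier of the step `CC(C)(C)[N:1]=[N+:3]=[N-:6].C/[CH:2]=[CH:5]/[N+](=O)[O-]>>CC(C)(C)[N:1]1[N:3]=[N:6][C@@H:2](C)[C@@H:5]1[N+](=O)[O-]` at each of four levels of theory, and what reaction energy stands beside it?

The ring in which the bonds change is, at the saddle point, a ring of five atoms: N1, N3 and N6 from `CC(C)(C)[N:1]=[N+:3]=[N-:6]`, C2 and C5 from `C/[CH:2]=[CH:5]/[N+](=O)[O-]`. N1 carries the tert-butyl group and meets C5, the alkene carbon that bears the nitro group. N6, the end of the nitrogen chain, meets C2, the alkene carbon that bears the methyl group. Two bonds form, N1-C5 and N6-C2. C5-C2 drops to a single bond, and N1-N3 drops to a single bond. In the drawn product, `C[C@@H:2]1[N:6]=[N:3][N:1](C(C)(C)C)[C@H:5]1[N+](=O)[O-]`, the nitro group stays on C5 and the methyl group on C2. The step drawn here, read from left to right, is a 1,3-dipolar cycloaddition of an azide to an alkene.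

The saddle point and the minima on both sides were optimised at B3LYP-D3(BJ)/def2-SVP in the gas phase, and each other level is a single point on those structures. How high is the barrier at the level of the optimisation itself? What number stands there once only the basis set is replaced? What number stands there once the functional is replaced as well, and by how much does each differ from the first?

Unless something else is named, barriers are counted from the separated molecules and given in electronic energy, in the gas phase, at B3LYP-D3(BJ)/def2-SVP. The calculation gives an 11.4 kcal/mol barrier in electronic energy above the separated molecules at B3LYP-D3(BJ)/def2-SVP in the gas phase. For the two sides of the step it finds a reaction energy that comes to -27.9 kcal/mol in electronic energy between the separate, relaxed molecules of the two sides at B3LYP-D3(BJ)/def2-SVP in the gas phase.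

The next level replaces the basis set and keeps the functional. This single point yields a 17.5 kcal/mol barrier in electronic energy above the separated molecules at B3LYP-D3(BJ)/def2-TZVP//B3LYP-D3(BJ)/def2-SVP in the gas phase. Its companion is a reaction energy that comes to -19.5 kcal/mol in electronic energy between the separate, relaxed molecules of the two sides at B3LYP-D3(BJ)/def2-TZVP//B3LYP-D3(BJ)/def2-SVP in the gas phase. From B3LYP-D3(BJ)/def2-SVP to B3LYP-D3(BJ)/def2-TZVP//B3LYP-D3(BJ)/def2-SVP the barrier, counted from the separated molecules, rises by 6.1 kcal/mol; both barriers are in electronic energy in the gas phase.

Two levels remain. Both keep the basis set of the last single point, and each brings in a functional of its own. The first of these yields a 20.6 kcal/mol barrier in electronic energy above the separated molecules at M06-2X/def2-TZVP//B3LYP-D3(BJ)/def2-SVP in the gas phase. Beside that barrier stands a reaction energy that comes to -26.9 kcal/mol in electronic energy between the separate, relaxed molecules of the two sides at M06-2X/def2-TZVP//B3LYP-D3(BJ)/def2-SVP in the gas phase. From B3LYP-D3(BJ)/def2-SVP to M06-2X/def2-TZVP//B3LYP-D3(BJ)/def2-SVP the barrier, counted from the separated molecules, rises by 9.2 kcal/mol; both barriers are in electronic energy in the gas phase.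

The remaining single point yields a 20.9 kcal/mol barrier in electronic energy above the separated molecules at ωB97X-D/def2-TZVP//B3LYP-D3(BJ)/def2-SVP in the gas phase. For the two sides it has a reaction energy that comes to -27.2 kcal/mol in electronic energy between the separate, relaxed molecules of the two sides at ωB97X-D/def2-TZVP//B3LYP-D3(BJ)/def2-SVP in the gas phase. From B3LYP-D3(BJ)/def2-SVP to ωB97X-D/def2-TZVP//B3LYP-D3(BJ)/def2-SVP the barrier, counted from the separated molecules, rises by 9.5 kcal/mol; both barriers are in electronic energy in the gas phase.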